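Which bonds change in this step, and what sits at the atoms that carry them?

Start with the groups at the reacting atoms, read from the drawing: `CC(=O)[C:3]1=[CH:1][C@@:7]2(C)[CH:11]=[CH:2][C@@H:9]1[C:10](=O)[O:5]2>>CC(=O)[c:3]1[cH:9][cH:2][cH:11][c:7](C)[cH:1]1.O=[C:10]=[O:5]`.

As drawn, from left to right, this step is a retro-Diels-Alder loss of carbon dioxide from the bicyclic adduct of a 2-pyrone and an alkyne.

On the left stands one molecule with two bridgehead carbons, C7 and C9, joined by three bridges of two atoms each: C1 and C3, C11 and C2, O5 and C10. C7 carries a methyl group and is bonded to the ring oxygen O5. C9 carries a hydrogen and is bonded to C10, the carbonyl carbon of the ring ester. Next to C9, C3 bears the acetyl group; C1, C2 and C11 carry one hydrogen each. On the right stand two molecules. Two bonds break, C9-C10 and C7-O5, and the bridge of O5 and C10 leaves as carbon dioxide, in which O5-C10 rises to a double bond. No bond forms between atoms that were apart on the left. The six carbons C3, C9, C2, C11, C7 and C1 make up the benzene ring of the other molecule, with the acetyl group on C3, the methyl group on C7, and C1 the ring carbon between them.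

Each reaction energy is taken between the separate, relaxed molecules of the two sides; the energies are electronic, in the gas phase; only the level of the energy changes: the geometries are those of B3LYP-D3(BJ)/def2-SVP. This step's reaction energy reads -51.5 kcal/mol at B3LYP/def2-SVP and -45.5 kcal/mol at B3LYP-D3(BJ)/def2-SVP: a shift of +6.0 kcal/mol. In this class, with 367 steps counted, the shift has its median at +5.7 kcal/mol; +5.4 kcal/mol to +6.4 kcal/mol holds eight of ten; this step is among those counted and lies inside that span. For a further step of this class, its reaction energy at B3LYP/def2-SVP plus 5.7 kcal/mol stands for the one at B3LYP-D3(BJ)/def2-SVP; the margin is 0.7 kcal/mol, as far as that span reaches from the median; such a margin covers the move from one level to the other and says nothing of the error left at the second. Applied to this step, the rule turns -51.5 kcal/mol into -45.8 kcal/mol (plus 5.7 kcal/mol); the calculation at B3LYP-D3(BJ)/def2-SVP has -45.5 kcal/mol, 0.3 kcal/mol away, inside the margin.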